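`[CoH:3]<-1(<-[CH2:1]=[CH:5]1CSC1=CC(=O)C(=CC1=O)NCCNC(C)=O)(<-[C-]#[O+])(<-[P:4](C)(c1ccccc1)C)<-[C-]#[O+]`

We begin with the organic partner, an allyl sulfide on a quinone ring, whose alkene C1-C5 sits side-on on Co3, while an amino arm on the same ring ends in an acetamide. Here is the step on our board: `[CoH:3]<-1(<-[CH2:1]=[CH:5]1CSC1=CC(=O)C(=CC1=O)NCCNC(C)=O)(<-[C-]#[O+])(<-[P:4](C)(c1ccccc1)C)<-[C-]#[O+]>>[Co:3](<-[C-]#[O+])([C@@H:5]([CH3:1])CSC1=CC(C(NCCNC(C)=O)=CC1=O)=O)(<-[P:4](C)(c1ccccc1)C)<-[C-]#[O+]`

Arrows mark atoms through which ligands lend electrons to the metal, and arrows from neighbouring carbons stand together for one side-on hold. At the start Co3 carries dimethylphenylphosphine and two carbon monoxide ligands. We also mark H3 on Co3, the atom we follow from here on. The step is a hydride shift from cobalt to the end carbon of a bound alkene. C1-H3 forms, and Co3-H3 and Co3-C1 pass into an agostic contact. Geometries and energies come from a neural network potential named OrbMol v2; OrbMol v2 approximates ωB97M-V/def2-TZVPD, and a small network trained at that level on like steps corrected both geometries and energies. All three points were computed with paired spins, as a singlet. This is a single step of the cycle, from a complex taken as already formed. No other reactive group of the molecule was tried. One arrangement of the ligands was computed.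

The forecaster was given the drawing, the kind of step, the method and a note on the starting form, and no number. The forecaster read the start as a saturated cobalt hydride with the alkene held side-on in the plane of the carbonyls. It reasoned that the alkene had to turn before H3 could reach C1, and that the turn gave up some back-donation from a metal already drained by its carbonyls, which accounted for a good part of the barrier. It judged the migration itself easy, as hydrogen moves readily through its nondirectional orbital, and it expected the phosphine, a strong donor, to enrich the hydride and help the transfer. Against this it weighed the product, an unsaturated alkyl stabilised only by a possible agostic contact or a weak approach of the sulfur. It expected some crowding from the side chain at C5, and beyond a mild polar effect it gave the remote quinone little weight. Overall it judged the barrier modest, and it pictured the saddle point as a tight triangle of Co3, H3 and C1, with the metal keeping strong contact with the hydrogen in an early-to-middle transfer.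

Now we turn to the calculation. How far up do we climb? The scale is gas-phase electronic energy, from the starting form. We locate a saddle point 8.2 kcal/mol above the start. One initial conformer stands behind the barrier. The guess of 13.0 kcal/mol for the barrier proved 4.8 kcal/mol too high. End minus start comes to 0.5 kcal/mol, and the two count as level. Electronic energies hold no zero-point energy, and a hydrogen moves in this step.

Let us sketch the geometry along the path. The alkene starts turned across the bond from Co3 to H3 and must line up on the way. At the start P4 stands opposite H3 on Co3, and at the end it stands beside H3. Where does the moving hydrogen sit along the way? Co3-H3 goes from 1.46 Å in the first minimum to 1.49 Å at the saddle point and to 1.78 Å in the second minimum. The forecast of 1.53 Å for Co3-H3 in the transition structure came out 0.04 Å too long. C1-H3 passes from 1.64 Å in the transition state to 1.16 Å in the second minimum. The forecast of 1.70 Å for C1-H3 in the transition structure turned out 0.06 Å too long. We now add the carbon framework to the sketch. Co3-C1 runs from 2.05 Å in the first minimum to 2.10 Å at the saddle point and to 2.22 Å in the second minimum. C5-C1 is 1.40 Å in the first minimum, 1.40 Å at the saddle and 1.50 Å in the second minimum. Co3-C5 is 2.07 Å at the saddle and 1.95 Å in the second minimum. Two angles complete the triangle on our board: the angle C5-Co3-H3 measures 89° in the transition structure, and the angle Co3-H3-C1 is 84° at the saddle. At the end H3 and C1 are held by Co3 in an agostic contact that is not drawn. The drawing fixed which carbon ends on cobalt, and the calculation did not choose it.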